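The forecaster thought first of an acetyl group hopping from one nitrogen to its neighbour. That reading starts from the drawn structures. The reactant is `[H]/N=N\C(C)=N\NC(C)=O`, and with labels on the reacting atoms it reads `[H]/N=N\[C:9](C)=[N:8]\[NH:6][C:4](C)=O`. The carbonyl carbon C4 sits on N6, which carries a hydrogen. N6 is joined to N8, and N8 is double-bonded to C9. In the product, `[H]/N=N\[C:9](C)=[N+:8](/[C:4](C)=O)[NH-:6]`, the acetyl group stands on N8, which now bears a formal positive charge, and N6 keeps only its hydrogen and a formal negative charge. So C4-N8 forms and N6-C4 breaks, and on the way C4, N6 and N8 make up a ring of three atoms.

From the product the forecaster reasoned that separated charges would find poor support without a surrounding medium. It reasoned that N6 would also give up its conjugation with the carbonyl group. The product should therefore lie high above the reactant, and the forecaster inferred that the transition state would come late. On the barrier, the forecaster argued that a three-membered bridge for passing an acyl group between adjacent nitrogens would be costly in itself. It thought that the lone pair on N8 would have to attack a carbonyl carbon already fed with electron density by the amide nitrogen. The climb was therefore expected to be very high. For the geometry, the forecaster pictured C4 bridging both nitrogens unevenly. The new bond should already look like a stretched single bond, while the old bond should be pulled out past its amide length yet still hold on.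

Now the geometry of the saddle point itself. The calculation gives C4-N8 at 1.63 Å and N6-C4 at 1.84 Å at the transition state. For reference, the path starts with N6-C4 measuring 1.40 Å at the reactant end of the path and finishes with C4-N8 measuring 1.52 Å at the product end of the path.

How far have the two bonds changed at that point? For what comes next, the charges are IAO charges and the bond orders are of Wiberg's kind, in the IAO basis, at B3LYP-D3(BJ)/def2-SVP. By that count the calculation gives C4-N8 with a bond order of 0.59 at the transition state and N6-C4 with a bond order of 0.41. Across the pair, the two forming and breaking bonds have made 68% of their change in bond order on average. The neighbouring imine bond also takes part, and the calculation finds C9-N8 with a bond order of 1.49. The charges tell where the electrons go. On the departing nitrogen the calculation gives a charge of -0.19 e on N6 at the reactant end of the path and then a charge of -0.40 e on N6 at the transition state. On the receiving nitrogen it gives a charge of -0.18 e on N8 at the reactant end of the path and then a charge of -0.02 e on N8 at the transition state.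

Next the energies, for which the level is ωB97M-V/def2-TZVP//B3LYP-D3(BJ)/def2-SVP in the gas phase and the energies are given in electronic energy, unless something else is named; a barrier is counted from the minimum at the reactant end of the path. For the product side the calculation gives a reaction energy of 45.1 kcal/mol in electronic energy between the minima at the two ends of the path at ωB97M-V/def2-TZVP//B3LYP-D3(BJ)/def2-SVP in the gas phase. For the climb it gives a barrier of 60.5 kcal/mol in electronic energy above the minimum at the reactant end of the path at ωB97M-V/def2-TZVP//B3LYP-D3(BJ)/def2-SVP in the gas phase.

That leaves the four items, one by one. On the position of the saddle point along the path: the blind forecast that the transition state would be late holds: the saddle point is late. On the new bond: the blind forecast of 1.72 Å for C4-N8 at the transition state came out 0.09 Å too long, which counts as a hit. On the old bond: the forecast of 1.90 Å for N6-C4 came out 0.06 Å too long, which counts as a hit. On the height of the climb: the blind forecast of 53.0 kcal/mol for the barrier in electronic energy above the minimum at the reactant end of the path at ωB97M-V/def2-TZVP//B3LYP-D3(BJ)/def2-SVP in the gas phase came out 7.5 kcal/mol too low.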